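How high is the barrier for this ring to lose dinitrogen, and which of the many possible numbers should I quote?

Let us begin with the groups, in the reaction as drawn: `C[C@@H:4]1[CH:5]=[C:3](C2CC2)[CH2:1][N:7]=[N:6]1>>C/[CH:4]=[CH:5]\[C:3](C1CC1)=[CH2:1].[N:7]#[N:6]`. The six-membered ring holds two nitrogens, N6 and N7, joined by a double bond. C4, next to N6, carries a methyl group. C1, next to N7, is a plain methylene. C3 carries the cyclopropyl group and is double-bonded to C5. Comparing the two sides, C4-N6 and C1-N7 break, C4-C5 and C3-C1 rise to double bonds, C5-C3 drops to a single bond, and N7-N6 rises to a triple bond.

The step drawn here, read from left to right, is a retro-Diels-Alder loss of dinitrogen from a 3,6-dihydropyridazine to a diene.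

The forecaster reasoned that the new triple bond should make the reaction release a great deal of energy. It expected two fairly weak carbon-nitrogen single bonds to be the ones sacrificed. It also expected the conjugation of the diene and the cyclopropyl group to add to that release. For the barrier, the forecaster argued that the ring should shed nitrogen readily because the concerted six-electron path is allowed. The transition state should already profit from the developing triple bond. The methyl and cyclopropyl groups should weaken the ring and stabilize the forming diene.

To put a number on the climb, we first fix the convention: the level is ωB97M-V/def2-TZVP//B3LYP-D3(BJ)/def2-SVP in the gas phase and the energies are given in electronic energy, unless something else is named; a barrier is counted from the reactant at its lowest located minimum. The calculation finds an 18.6 kcal/mol barrier in electronic energy above the reactant at its lowest located minimum at ωB97M-V/def2-TZVP//B3LYP-D3(BJ)/def2-SVP in the gas phase. The blind forecast of 27.0 kcal/mol for the barrier in electronic energy above the reactant at its lowest located minimum at ωB97M-V/def2-TZVP//B3LYP-D3(BJ)/def2-SVP in the gas phase was 8.4 kcal/mol too high.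

Now the vibrations enter, one kind of energy at a time. The first rung of the ladder is a 16.8 kcal/mol barrier in electronic energy with zero-point energy above the reactant at its lowest located minimum at ωB97M-V/def2-TZVP//B3LYP-D3(BJ)/def2-SVP in the gas phase. Next comes a 17.1 kcal/mol barrier in enthalpy above the reactant at its lowest located minimum at ωB97M-V/def2-TZVP//B3LYP-D3(BJ)/def2-SVP in the gas phase. The rung above that is a 16.8 kcal/mol barrier in free energy (harmonic, 1 atm) above the reactant at its lowest located minimum at ωB97M-V/def2-TZVP//B3LYP-D3(BJ)/def2-SVP in the gas phase. Going from electronic energy to free energy (harmonic, 1 atm) at B3LYP-D3(BJ)/def2-SVP in the gas phase lowers the barrier, counted from the reactant at its lowest located minimum, by 1.8 kcal/mol.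

The treatment of low modes after Grimme places each vibration's entropy between that of a harmonic oscillator and that of a free rotor, closer to the rotor the softer the vibration, while zero-point energy and enthalpy stay harmonic. With that treatment the ladder reaches a 16.7 kcal/mol barrier in free energy (low modes after Grimme, 1 atm) above the reactant at its lowest located minimum at ωB97M-V/def2-TZVP//B3LYP-D3(BJ)/def2-SVP in the gas phase.

The last switch is the standard state. Here the calculation gives a 16.8 kcal/mol barrier in free energy (harmonic, 1 M) above the reactant at its lowest located minimum at ωB97M-V/def2-TZVP//B3LYP-D3(BJ)/def2-SVP in the gas phase and a 16.7 kcal/mol barrier in free energy (low modes after Grimme, 1 M) above the reactant at its lowest located minimum at ωB97M-V/def2-TZVP//B3LYP-D3(BJ)/def2-SVP in the gas phase.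

Next, ask where the count starts. The path itself begins at a minimum of its own, and that point offers a second start. That start yields a 17.1 kcal/mol barrier in electronic energy above the minimum at the reactant end of the path at ωB97M-V/def2-TZVP//B3LYP-D3(BJ)/def2-SVP in the gas phase.

Finally, consider where the step leads: to the diene and dinitrogen. The path's far end brings a reaction energy of -35.1 kcal/mol in electronic energy between the minima at the two ends of the path at ωB97M-V/def2-TZVP//B3LYP-D3(BJ)/def2-SVP in the gas phase. Beside it stands a reaction energy of -30.5 kcal/mol in electronic energy between the minima at the two ends of the path at B3LYP-D3(BJ)/def2-SVP in the gas phase. The two products can also be pulled apart and relaxed on their own. That comparison yields a reaction energy of -31.7 kcal/mol in electronic energy between the separate, relaxed molecules of the two sides at ωB97M-V/def2-TZVP//B3LYP-D3(BJ)/def2-SVP in the gas phase. The blind forecast of -46.0 kcal/mol for the reaction energy in electronic energy between the separate, relaxed molecules of the two sides at ωB97M-V/def2-TZVP//B3LYP-D3(BJ)/def2-SVP in the gas phase was 14.3 kcal/mol too low.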